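Student: If I quote a barrier for this ring closure, how much does the number depend on the level I name with it?

Begin with the bonds. In `CC(N)([NH2:4])[CH:1]1[O:3][CH:6]1C` the amino nitrogen N4 hangs on the carbon next to the epoxide, and C6 is the epoxide carbon that carries the methyl group. C6-N4 forms and C6-O3 breaks. The epoxide, a ring of three atoms, opens, and a ring of four atoms closes in its place. The product `C[C@@]1(N)[NH2+:4][C@@H:6](C)[C@@H:1]1[O-:3]` is drawn with a positive formal charge on N4 and a negative one on O3, which stays bonded to C1. At the saddle point the reacting atoms form a ring of five atoms.

The saddle point and the minima on both sides of it were optimised at B3LYP-D3(BJ)/def2-SVP in the gas phase. Every other level is a single point on those geometries. Before any energy, the convention: unless something else is named, an energy here is an electronic energy at B3LYP-D3(BJ)/def2-SVP in the gas phase, and a barrier is counted from the minimum at the reactant end of the path.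

What is open, then? Which way does the barrier move at each of the other levels, and by how much? How high does it stand at each of them? And what does the reaction energy come to?

Take the shifts first, one level after another. As the calculation has it, going from B3LYP-D3(BJ)/def2-SVP to B3LYP/def2-SVP//B3LYP-D3(BJ)/def2-SVP, in electronic energy in the gas phase, raises the barrier, counted from the minimum at the reactant end of the path, by 1.2 kcal/mol. Next, going from B3LYP-D3(BJ)/def2-SVP to M06-2X/def2-TZVP//B3LYP-D3(BJ)/def2-SVP, in electronic energy in the gas phase, raises the barrier, counted from the minimum at the reactant end of the path, by 9.0 kcal/mol. For the third level, going from B3LYP-D3(BJ)/def2-SVP to ωB97M-V/def2-TZVP//B3LYP-D3(BJ)/def2-SVP, in electronic energy in the gas phase, raises the barrier, counted from the minimum at the reactant end of the path, by 4.1 kcal/mol.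

Now the heights themselves, in the same order of levels. The starting value is a barrier of 45.7 kcal/mol in electronic energy above the minimum at the reactant end of the path at B3LYP-D3(BJ)/def2-SVP in the gas phase. The first single point yields a barrier of 46.9 kcal/mol in electronic energy above the minimum at the reactant end of the path at B3LYP/def2-SVP//B3LYP-D3(BJ)/def2-SVP in the gas phase. Then comes a barrier of 54.7 kcal/mol in electronic energy above the minimum at the reactant end of the path at M06-2X/def2-TZVP//B3LYP-D3(BJ)/def2-SVP in the gas phase. The list of barriers closes with a barrier of 49.8 kcal/mol in electronic energy above the minimum at the reactant end of the path at ωB97M-V/def2-TZVP//B3LYP-D3(BJ)/def2-SVP in the gas phase.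

The energies between the two ends of the path get the same treatment. The geometry's own level has a reaction energy in electronic energy between the minima at the two ends of the path at B3LYP-D3(BJ)/def2-SVP in the gas phase that comes to 26.8 kcal/mol. The computed single points then supply a reaction energy in electronic energy between the minima at the two ends of the path at B3LYP/def2-SVP//B3LYP-D3(BJ)/def2-SVP in the gas phase that comes to 28.1 kcal/mol. After it stands a reaction energy in electronic energy between the minima at the two ends of the path at M06-2X/def2-TZVP//B3LYP-D3(BJ)/def2-SVP in the gas phase that comes to 32.6 kcal/mol. The remaining entry is a reaction energy in electronic energy between the minima at the two ends of the path at ωB97M-V/def2-TZVP//B3LYP-D3(BJ)/def2-SVP in the gas phase that comes to 29.4 kcal/mol.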